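`N#CCC[N+:2]([B-:7](F)(F)[CH2:1][CH:5]=[CH2:3])=[CH2:4]`

C3-C4 and C1-B7 are the two bonds to be made and broken in `N#CCC[N+:2]([B-:7](F)(F)[CH2:1][CH:5]=[CH2:3])=[CH2:4]>>N#CCC[N:2]([B:7](F)F)[CH2:4][CH2:3][CH:5]=[CH2:1]`. As drawn, from left to right, this step is a transfer of the allyl group from boron to the imine carbon within the adduct of an allylborane with an imine, over a ring of six, giving an aminoborane.

The reactant, `[CH2:3]=[CH:5][CH2:1][B-:7](F)(F)[N+:2](=[CH2:4])CCC#N`, is a single uncharged molecule that carries two formal charges, plus on N2 and minus on B7. Beyond the allyl group, B7 bears two fluorine atoms, and N2 bears a cyanoethyl group. N2 is joined to the methylene carbon C4 by a double bond, which makes the imine unit of the adduct a charged iminium unit as drawn. The allyl group is attached to B7 through its methylene carbon C1, and its double bond lies between C5 and the terminal methylene carbon C3.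

On the product side stands `[CH2:1]=[CH:5][CH2:3][CH2:4][N:2](CCC#N)[B:7](F)F`, again a single uncharged molecule, now with no formal charge on N2 or B7. C3-C4 forms, joining the terminal carbon of the allyl group to the imine carbon, and C1-B7 is lost, which leaves boron with three bonds. N2-C4 drops to a single bond. C3-C5 drops to a single bond, and C5-C1 rises to a double bond. The allyl carbons now hang from N2 through C4, in a chain of four carbons that ends in the methylene carbon C1.

The geometries, the harmonic frequencies and the energies all come from one level, B3LYP-D3(BJ)/def2-SVP in the gas phase; for both reaction energies the reactant side's energy is taken off the product side's: a difference between the reactant and the product, each at its lowest located minimum; throughout this class one molecule becomes another. For this step the calculation gives a reaction energy of -23.8 kcal/mol in electronic energy and of -22.0 kcal/mol with zero-point energy: its correction is +1.8 kcal/mol. Every vibration keeps some energy even at absolute zero, its zero-point energy, and the correction is the change of that energy; as many molecules leave as entered, and what changes is how stiff the vibrations are. Class aside, over 17,607 computed steps in which one molecule becomes another, none larger than 26 non-hydrogen atoms, the median of the corrections is 0.0 kcal/mol and four in five fall between -0.9 kcal/mol and +1.9 kcal/mol; without a class to go by, the rule by the count of molecules gives the estimate: the electronic reaction energy itself, with a margin of 1.9 kcal/mol. In this class by itself 192 steps are counted: a median correction of +1.8 kcal/mol, with four in five from +1.5 kcal/mol to +2.1 kcal/mol; the step told here stands inside that range. On a further step of the class the estimate of the reaction energy with zero-point energy is its electronic reaction energy plus 1.8 kcal/mol, with a margin of 0.3 kcal/mol (how far that range reaches from its median: at least four in five of the counted steps stay within that margin); it is the correction's spread that the margin measures: how accurate the reaction energy is at this level is another matter. This step by the count of molecules: -23.8 kcal/mol unchanged, against -22.0 kcal/mol from the calculation, a gap of 1.8 kcal/mol, inside the count's margin of 1.9 kcal/mol. With the class's median, -23.8 kcal/mol plus 1.8 kcal/mol, the estimate for this step, -22.0 kcal/mol, meets the computed value to the tenth; the nearer estimate is the class's.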